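Two bonds have to be made in `CC/[CH:3]=[N+:4](/C)[O-:2].C/[CH:5]=[CH:6]/CO>>CC[C@H:3]1[N:4](C)[O:2][C@H:6](CO)[C@H:5]1C`: C3-C5 and O2-C6. The step drawn here, read from left to right, is a 1,3-dipolar cycloaddition of a nitrone to an alkene.

I take the nitrone atom by atom: `CC/[CH:3]=[N+:4](/C)[O-:2]`. C3 carries the ethyl group and one hydrogen. C3 is double-bonded to N4. N4 carries the methyl group and O2. N4 has the formal positive charge, and O2 has the formal negative charge. That gives me a unit of three atoms: O2, N4, C3. Its two ends are O2 and C3.

Now the alkene: `C/[CH:5]=[CH:6]/CO`. C5 carries a methyl group and one hydrogen. C6 carries the hydroxymethyl group and one hydrogen. The double bond joins C5 and C6. C3 has to reach C5, and O2 has to reach C6.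

On the right of the drawing, C3-N4 drops to a single bond. C5-C6 drops to a single bond as well. No drawn bond breaks. The nitrogen and the oxygen stay bonded to each other. Both formal charges are gone. I count the new ring in `CC[C@@H:3]1[C@H:5](C)[C@@H:6](CO)[O:2][N:4]1C`: five atoms, made of three carbons, one nitrogen and one oxygen. The transition state on this path is exo, with the methyl group on C5 as the reference group.

Now I turn to the calculation. The path runs in one stage. For the numbers, unless something else is named, an energy here is an electronic energy at B3LYP-D3(BJ)/def2-SVP in the gas phase and a barrier is counted from the complex of the two partners. Charges are IAO charges and bond orders are Wiberg bond orders in the IAO basis.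

I watch C3 and C5, then O2 and C6. Along the path, the point at 27% of the stretch of the path in which the bonds change has an electronic energy at B3LYP-D3(BJ)/def2-SVP in the gas phase of 17.2 kcal/mol above the complex of the two partners, with 2.43 Å for C3-C5 (bond order 0.16), 2.39 Å for O2-C6 (0.14).

How high is the barrier to making C3-C5 and O2-C6? The calculation gives a barrier of 21.9 kcal/mol in electronic energy above the complex of the two partners at B3LYP-D3(BJ)/def2-SVP in the gas phase. Beside it stands a barrier of 24.8 kcal/mol in electronic energy above the complex of the two partners at ωB97M-V/def2-TZVP//B3LYP-D3(BJ)/def2-SVP in the gas phase.

Where on the way to C3-C5 and O2-C6 does the transition state lie? The transition state lies at 49% of the stretch of the path in which the bonds change.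

How far have C3-C5 and O2-C6 come at the transition state? Early or late is judged here by the bond orders: on average the two forming bonds have come 40% of their way at the transition state (early under 40%, late over 60%), which makes it central; the place on the way, in per cent of the stretch, is a second measure.

I look at C3-C5 and O2-C6 once again. Right there, the point at 50% of the stretch of the path in which the bonds change has an electronic energy at B3LYP-D3(BJ)/def2-SVP in the gas phase of 21.9 kcal/mol above the complex of the two partners, with 2.12 Å for C3-C5 (bond order 0.44), 2.16 Å for O2-C6 (0.35).

The point at 50% of that stretch is not the path's end: its energy stands 37.4 kcal/mol above the minimum at the product end of the path. The step comes with a -15.5 kcal/mol reaction energy in electronic energy between the minima at the two ends of the path at B3LYP-D3(BJ)/def2-SVP in the gas phase.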